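Both reactions start from the same ylide, `CC(=O)/[CH:1]=[N+:4](\C)[CH2-:2]`, which carries an acetyl group on C1, a methyl group on N4 and a methylene end at C2. Its partner in the methoxy member is `CO/[CH:9]=[CH:7]/C`, with a methyl group on C7 and the methoxy group on C9. In the trifluoromethyl member the partner is `C/[CH:7]=[CH:9]/C(F)(F)F`, with the methyl group again on C7 and a trifluoromethyl group on C9. The reaction of the methoxy member, as drawn, is `CC(=O)/[CH:1]=[N+:4](\C)[CH2-:2].CO/[CH:9]=[CH:7]/C>>CO[C@@H:9]1[CH2:2][N:4](C)[C@@H:1](C(C)=O)[C@H:7]1C`. Two bonds form in each member, C1-C7 and C2-C9. Each product is a five-membered ring holding one nitrogen atom. The one difference between the members sits directly on C9, an atom that gains a bond.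

From the structures, the forecaster reasoned that the methoxy group would act as a strong donor on the alkene. It reasoned that this alkene would pair well with the acetyl-bearing ylide, through a stronger orbital match and better charge complementarity. The trifluoromethyl group was expected to give weak polarization and a more mismatched pairing. The forecaster expected the methoxy member to have the lower barrier, and it guessed a moderate gap between the two.

What follows is electronic energy at ωB97M-V/def2-TZVP on geometries from B3LYP-D3(BJ)/def2-SVP in the gas phase, with each barrier counted from the separated molecules, wherever nothing else is named. The blind forecast that the methoxy member would have the lower barrier does not hold: the barrier in electronic energy above the separated molecules at ωB97M-V/def2-TZVP//B3LYP-D3(BJ)/def2-SVP in the gas phase for the methoxy member, 8.6 kcal/mol, is higher than that for the trifluoromethyl member, 1.2 kcal/mol. As for the size of the gap, the blind forecast of 3.0 kcal/mol for the gap by which the methoxy member would lie below the other, both barriers taken in electronic energy above the separated molecules at ωB97M-V/def2-TZVP//B3LYP-D3(BJ)/def2-SVP in the gas phase, came out 10.4 kcal/mol too large. Going from the methoxy group to the trifluoromethyl group on C9, the barrier in electronic energy above the separated molecules at ωB97M-V/def2-TZVP//B3LYP-D3(BJ)/def2-SVP in the gas phase of the trifluoromethyl member lies 7.4 kcal/mol below that of the methoxy member.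

The two transition states come next, one new bond at a time. By bond order is meant the Wiberg bond order in the IAO basis, at B3LYP-D3(BJ)/def2-SVP. The transition state is early in both members. The change sits on C9, and C2-C9 is the new bond at that atom. How far has it come in each member? The share of its change in bond order that C2-C9 has made at the transition state of the methoxy member, 37%, is larger than that at the transition state of the trifluoromethyl member, 31%. The other new bond is C1-C7, joining the acetyl-bearing carbon to the carbon with the methyl group. The two members are about the same in the mean share of their change in bond order that the two forming bonds have made and the share of its change in bond order that C1-C7 has made, all at the transition state. Within the trifluoromethyl member, C2-C9 and C1-C7 are about equally far along at the transition state of the trifluoromethyl member. How evenly do the two bonds change in each member? The synchronicity at the transition state of the methoxy member, 0.89, is smaller than that at the transition state of the trifluoromethyl member, 0.97.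

The step ends at the closed ring. At that end, the reaction energy in electronic energy between the separate, relaxed molecules of the two sides at ωB97M-V/def2-TZVP//B3LYP-D3(BJ)/def2-SVP in the gas phase for the trifluoromethyl member, -61.2 kcal/mol, is lower than that for the methoxy member, -56.5 kcal/mol. The method used for the geometries has barriers of its own: the barrier in electronic energy above the separated molecules at B3LYP-D3(BJ)/def2-SVP in the gas phase for the methoxy member, 5.1 kcal/mol, is higher than that for the trifluoromethyl member, -2.8 kcal/mol.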